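`O=[C:2]=[CH:1]Cl.FC(F)(F)[CH:6]=[O:5]`

Reading the groups off the drawing: a chlorine and a hydrogen sit on C1, the end carbon of chloroketene, `O=[C:2]=[CH:1]Cl`. Right next to it is C2, the central ketene carbon, double-bonded to C1 on one side and to an unlabelled oxygen on the other; C2 bears no further group. The second molecule is trifluoroacetaldehyde, `FC(F)(F)[CH:6]=[O:5]`. Its carbonyl carbon, C6, bears a trifluoromethyl group and a hydrogen, and its carbonyl oxygen is O5, which bears no substituent of its own.

The whole change as drawn, with the labels on: `O=[C:2]=[CH:1]Cl.FC(F)(F)[CH:6]=[O:5]>>O=[C:2]1[C@H:1](Cl)[C@H:6](C(F)(F)F)[O:5]1`.

Now what happens at the reacting atoms. The end carbon of the ketene meets the aldehyde carbon, and C1-C6 forms. The central ketene carbon meets the aldehyde oxygen, and C2-O5 forms. In the same step C1-C2 drops to a single bond and C6-O5 drops to a single bond. Nothing leaves: every atom of both molecules turns up in the product, `O=[C:2]1[C@H:1](Cl)[C@H:6](C(F)(F)F)[O:5]1`.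

The product is a four-membered ring of three carbons and one oxygen, a lactone. Going round the ring: C2, C1, C6, O5, and back to C2. The unlabelled oxygen stays on C2 as a carbonyl oxygen outside the ring. The chlorine and its hydrogen stay on C1, now a ring carbon between C2 and C6. The trifluoromethyl group and its hydrogen stay on C6, now a ring carbon between C1 and O5, and the three fluorines remain on their own carbon outside the ring. O5 is the ring oxygen, joined to C2 and C6. The chlorine and the trifluoromethyl group end up on neighbouring ring carbons, and the product as drawn has a defined configuration at both C1 and C6.

31 reactions that we have computed ourselves make up a card of this reaction's class: each, as drawn, a [2+2] cycloaddition of a ketene with a carbonyl compound to a beta-lactone, each with a path that joins its two ends; all of them pair a monosubstituted ketene with an aliphatic aldehyde, come from parent structures in which the group on the ketene's end carbon and the group on the aldehyde's carbonyl carbon are varied, and have 9 to 12 non-hydrogen atoms in all. The level is ωB97M-V/def2-TZVP//B3LYP-D3(BJ)/def2-SVP in the gas phase, the energies are electronic, and a barrier counts from the separated molecules. On the card the middle eight tenths of the barriers run from 11.7 kcal/mol to 23.1 kcal/mol, around a median of 17.9 kcal/mol. With each member left out in turn, the median of the others misses its barrier by 3.3 kcal/mol on the mean and comes within two kcal/mol for 48% of them. The card's estimate for this reaction, made without it, comes to 17.9 kcal/mol. The calculation gives a barrier of 16.2 kcal/mol. That lies inside the span of the card's middle eight tenths. The estimate missed by 1.7 kcal/mol, too high; that is smaller than the card's mean error of 3.3 kcal/mol. At the saddle point, C1-C6 measures 2.10 Å to 2.45 Å in eight of ten of the card's reactions, 2.33 Å by the card's estimate and 2.11 Å in the calculation; C2-O5 measures 1.68 Å to 2.10 Å in eight of ten of the card's reactions, 1.81 Å by the card's estimate and 2.09 Å in the calculation. As judged by how far its bonds have changed, the saddle point is early.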